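`O=[S@:5]1[CH2:2][CH:3]=[CH:1][C@H:9](C(F)F)[O:7]1>>O=[S:5]=[O:7].FC(F)/[CH:9]=[CH:1]/[CH:3]=[CH2:2]`

`O=[N+]([O-])c1cccc([C@H:9]2[CH:1]=[CH:3][CH2:2][S@:5](=O)[O:7]2)c1>>O=[N+]([O-])c1cccc(/[CH:9]=[CH:1]/[CH:3]=[CH2:2])c1.O=[S:5]=[O:7]`

Read from left to right, both reactions drawn here are of one class: each is a retro-hetero-Diels-Alder loss of sulfur dioxide from a sultine to a diene.

Both the difluoromethyl member and the 3-nitrophenyl member start from the same six-membered ring, which runs S5, C2, C3, C1, C9, O7 and back to S5. S5 carries an exocyclic oxygen as well as its ring bonds to C2 and O7. C2 is a methylene carbon, C3 and C1 share the ring's double bond, and C9 is bonded to C1, O7, one hydrogen and one substituent. Two bonds break in each reaction: C2-S5 and C9-O7. C3-C1 drops to a single bond, while C2-C3 and C1-C9 each rise to a double bond. O7-S5 also rises to a double bond.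

The one group that is changed is the substituent on C9, an atom that loses its bond to O7, so the group stands directly on a reacting atom. In the difluoromethyl member, C9 is bonded to a carbon bearing two fluorines and one hydrogen. In the 3-nitrophenyl member, C9 is bonded to a benzene ring, and the nitro group stands meta to that bond. Each reaction gives sulfur dioxide, built from S5, O7 and the exocyclic oxygen, and a diene whose chain runs C2, C3, C1, C9, with a methylene end at C2 and the changed group on C9.

Both levels are asked on one set of geometries, optimised at B3LYP-D3(BJ)/def2-SVP; all barriers here are electronic energies in the gas phase; either member's barrier starts from the reactant at its lowest located minimum; no lower barrier is named where the two lie within 1.0 kcal/mol.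

At B3LYP-D3(BJ)/def2-SVP the calculation gives 21.5 kcal/mol for the difluoromethyl member and 15.9 kcal/mol for the 3-nitrophenyl member: the two lie 5.6 kcal/mol apart, and the 3-nitrophenyl member has the lower barrier.

For the difluoromethyl member the barrier at ωB97M-V/def2-TZVP is 27.6 kcal/mol, for the 3-nitrophenyl member it is 21.7 kcal/mol; between the two lies a gap of 5.9 kcal/mol, the 3-nitrophenyl member being the lower.

The barriers move by +6.1 kcal/mol for the difluoromethyl member and by +5.8 kcal/mol for the 3-nitrophenyl member between B3LYP-D3(BJ)/def2-SVP and ωB97M-V/def2-TZVP; the gap between the two, counted as the 3-nitrophenyl member's barrier less the difluoromethyl member's, changes from -5.6 kcal/mol to -5.9 kcal/mol, by 0.3 kcal/mol.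

With 240 pairs of 221 reactions of this class counted, a barrier's move has a median size of 5.6 kcal/mol, a gap's move one of 0.4 kcal/mol, and eight of ten gaps move by no more than 1.2 kcal/mol; the order that is called at B3LYP-D3(BJ)/def2-SVP, in 117 pairs, stands at ωB97M-V/def2-TZVP in 87, is turned round in 1 and is too close to call in 29; this pair is one of those counted.

If a further pair of this class is in question, carry the gap over from B3LYP-D3(BJ)/def2-SVP to ωB97M-V/def2-TZVP unchanged and allow 1.2 kcal/mol, which covers eight cases of ten; a single barrier is another matter: its median move, 5.6 kcal/mol, is at least twice the gap's, 0.4 kcal/mol; these numbers leave aside how near either level comes to the truth.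

Here the gap moves by 0.3 kcal/mol and so lies within the 1.2 kcal/mol that eight of ten keep; the 3-nitrophenyl member has the lower barrier at B3LYP-D3(BJ)/def2-SVP and at ωB97M-V/def2-TZVP alike: the order holds.

How often such an estimate holds was counted on some computed cases of the class; for further cases it may hold less often.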